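`C/[N+:7]([O-:8])=[CH:9]/c1cccc(C(F)(F)F)c1.FC(F)[C:2]#[CH:4]`

Start with the ring: O8, N7 and C9 from one partner, C4 and C2 from the other, five atoms, and every bond that changes lies inside it: `C/[N+:7]([O-:8])=[CH:9]/c1cccc(C(F)(F)F)c1.FC(F)[C:2]#[CH:4]>>C[N:7]1[O:8][C:2](C(F)F)=[CH:4][C@@H:9]1c1cccc(C(F)(F)F)c1`. The step drawn here, read from left to right, is a 1,3-dipolar cycloaddition of a nitrone to an alkyne.

Reading the drawing: C9 carries a hydrogen and the aryl ring with the trifluoromethyl group, N7 carries the methyl group, and C2 carries the difluoromethyl group. C9-C4 and O8-C2 are the two new bonds, and they close the ring. C9-N7 drops to a single bond. C4-C2 is drawn triple on the left and double on the right.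

Note to self, the open questions for this one saddle point. How high is the barrier? Which kind of energy am I quoting? Where does the count start?

Fix a convention before any number. Unless something else is named, barriers are counted from the separated molecules and given in electronic energy, in the gas phase, at ωB97M-V/def2-TZVP//B3LYP-D3(BJ)/def2-SVP. On that footing the calculation gives a barrier that comes to 11.7 kcal/mol above the separated molecules, in electronic energy at ωB97M-V/def2-TZVP//B3LYP-D3(BJ)/def2-SVP in the gas phase.

Now go through the kinds of energy. With the zero-point term included, the step has a barrier that comes to 12.5 kcal/mol above the separated molecules, in electronic energy with zero-point energy at ωB97M-V/def2-TZVP//B3LYP-D3(BJ)/def2-SVP in the gas phase. Going from electronic energy to electronic energy with zero-point energy at B3LYP-D3(BJ)/def2-SVP in the gas phase moves the barrier, counted from the separated molecules, by 0.8 kcal/mol: the two values count as about the same. Enthalpy is the next kind, and there the step has a barrier that comes to 12.1 kcal/mol above the separated molecules, in enthalpy at ωB97M-V/def2-TZVP//B3LYP-D3(BJ)/def2-SVP in the gas phase.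

Next comes the quantity that enters the rate constant of a step: the gap between the saddle point and its reference once the thermal and entropy terms are in.

For this step the free energy comes out as a barrier that comes to 24.9 kcal/mol above the separated molecules, in free energy (harmonic, 1 atm) at ωB97M-V/def2-TZVP//B3LYP-D3(BJ)/def2-SVP in the gas phase. Going from electronic energy to free energy (harmonic, 1 atm) at B3LYP-D3(BJ)/def2-SVP in the gas phase raises the barrier, counted from the separated molecules, by 13.2 kcal/mol. Changing the treatment of the low modes gives a barrier that comes to 26.1 kcal/mol above the separated molecules, in free energy (low modes after Grimme, 1 atm) at ωB97M-V/def2-TZVP//B3LYP-D3(BJ)/def2-SVP in the gas phase. The standard state is the last switch. The harmonic treatment then gives a barrier that comes to 23.0 kcal/mol above the separated molecules, in free energy (harmonic, 1 M) at ωB97M-V/def2-TZVP//B3LYP-D3(BJ)/def2-SVP in the gas phase. The low-mode treatment gives a barrier that comes to 24.2 kcal/mol above the separated molecules, in free energy (low modes after Grimme, 1 M) at ωB97M-V/def2-TZVP//B3LYP-D3(BJ)/def2-SVP in the gas phase.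

Where else can the count begin? The two partners also form a complex, the minimum at the reactant end of the path. Counted from there, the step has a barrier that comes to 19.7 kcal/mol above the complex of the two partners, in electronic energy at ωB97M-V/def2-TZVP//B3LYP-D3(BJ)/def2-SVP in the gas phase. The free energy from the same complex gives a barrier that comes to 20.2 kcal/mol above the complex of the two partners, in free energy (harmonic, 1 atm) at ωB97M-V/def2-TZVP//B3LYP-D3(BJ)/def2-SVP in the gas phase.

The distance between the two zeros comes next. Counted from the complex of the two partners the barrier in electronic energy at B3LYP-D3(BJ)/def2-SVP in the gas phase is 11.8 kcal/mol higher than counted from the separated molecules. The depth of the complex is no sharp number here: in a double-zeta basis close partners borrow each other's basis functions, and that lowers both the complex and the transition state by a few kcal/mol against the separated molecules.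

Where does the step lead? The geometry method gives a -35.1 kcal/mol reaction energy between the minima at the two ends of the path, in electronic energy at B3LYP-D3(BJ)/def2-SVP in the gas phase. The path ends with a -42.1 kcal/mol reaction energy between the minima at the two ends of the path, in electronic energy at ωB97M-V/def2-TZVP//B3LYP-D3(BJ)/def2-SVP in the gas phase.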